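The groups on and next to the reacting atoms can be read off the step as drawn: `COC(=O)C[N+:5](=[CH2:8])[O-:6].CO[CH:4]=[CH2:9]>>COC(=O)C[N:5]1[CH2:8][C@H:4](OC)[CH2:9][O:6]1`. As drawn, from left to right, this step is a 1,3-dipolar cycloaddition of a nitrone to an alkene. The left side holds two molecules. In the nitrone, C8 is an unsubstituted methylene end, joined by a double bond to N5. N5 carries the formal positive charge, and O6 is a terminal oxygen with the formal negative charge. The substituent on N5 is a methylene group bearing a methyl ester, which places the ester group on the carbon next to N5. The second molecule is an alkene with two different ends: C4 bears a methoxy group and one hydrogen, while C9 is an unsubstituted methylene end. The right side holds one neutral molecule with a ring of five atoms. Two bonds form. C8-C4 joins the carbon end of the nitrone to the methoxy-bearing alkene carbon, and O6-C9 joins the nitrone oxygen to the methylene end of the alkene. C8-N5 drops to a single bond, and C4-C9 drops to a single bond. N5 and O6 carry no formal charge in the product. C4 is a stereocentre there, drawn with one defined configuration, and the methoxy group stands on it. The class is one in which two molecules become one; each reaction energy is the difference between the separate, relaxed molecules of the two sides: what the product side has, less what the reactant side has; energies, geometries and harmonic frequencies alike come from B3LYP-D3(BJ)/def2-SVP, gas phase. The electronic reaction energy of this step, -30.0 kcal/mol, becomes -25.9 kcal/mol with zero-point energy: the correction amounts to +4.1 kcal/mol. Zero-point energy is what vibrations hold even at absolute zero; two molecules end as one, so free motion has turned into further vibrations, and the product side holds more zero-point energy. Leaving the class aside and counting all 22,029 computed steps in which two molecules become one, none larger than 28 non-hydrogen atoms, the correction has a median of +4.5 kcal/mol, and four in five lie between +3.4 kcal/mol and +5.6 kcal/mol; a step of an unknown class can go by this: add 4.5 kcal/mol to its electronic reaction energy, give or take 1.1 kcal/mol. That margin comes from the classes counted, most of them cycloadditions, and holds less often outside them. Among 494 counted steps of this class the median correction is +4.2 kcal/mol; +3.6 kcal/mol to +4.7 kcal/mol holds four in five; this step's own correction lies inside that range. The finer rule puts the reaction energy with zero-point energy of a further step of the class at its electronic reaction energy plus 4.2 kcal/mol, margin 0.6 kcal/mol, that range's farthest reach from its median; the two margins come from how far the corrections scatter; the error of the level itself is in neither. Here the rule by the count of molecules yields -25.5 kcal/mol and the calculation -25.9 kcal/mol: a gap of 0.4 kcal/mol, inside that rule's margin of 1.1 kcal/mol. By the class's rule the estimate is -30.0 kcal/mol plus 4.2 kcal/mol, or -25.8 kcal/mol: a gap of 0.1 kcal/mol to the computed -25.9 kcal/mol, inside that rule's margin of 0.6 kcal/mol; on this step the class's rule is the closer of the two.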